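`C1CC1[C@@H:4]1[CH:3]=[CH:9][CH2:6][N:8]=[N:1]1>>C1CC1/[CH:4]=[CH:3]/[CH:9]=[CH2:6].[N:1]#[N:8]`

`c1cc([C@H:4]2[CH:3]=[CH:9][CH2:6][N:8]=[N:1]2)co1>>c1cc(/[CH:4]=[CH:3]/[CH:9]=[CH2:6])co1.[N:1]#[N:8]`

The two reactions shown share their class: either one, taken from left to right as drawn, is a retro-Diels-Alder loss of dinitrogen from a 3,6-dihydropyridazine to a diene.

The cyclopropyl member carries a cyclopropyl ring on C4 where the 3-furyl member carries a 3-furyl ring, and that is the single change between the two drawings. On the left of each reaction stands one molecule, a ring of six atoms. On the right stand two molecules: an open-chain diene and dinitrogen. The bond changes are the same for both members. C4-N1 breaks and C6-N8 breaks. With those two bonds gone, N1 and N8 have no carbon partner, and N8-N1 rises to a triple bond. On the carbon side, C4-C3 rises to a double bond, C9-C6 rises to a double bond, and C3-C9 drops to a single bond.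

The changed group stands directly on C4, on both sides of each reaction. On the left, C4 is the ring carbon bonded to N1 and C3, and it is a stereocentre. On the right, C4 is one end of the diene, and the group is drawn trans to C9 across the new C4-C3 double bond. C6, at the other end of the diene, carries hydrogens and no group: a ring methylene on the left, a methylene end on the right.

Neither the kind of energy nor the level changes: each number is an electronic reaction energy at B3LYP-D3(BJ)/def2-SVP; which member has the lower, that is the more negative, reaction energy is said only for differences above 1.0 kcal/mol; structures are not part of the comparison: reactants and products are the gas-phase ones in both media; both reaction energies are defined alike: the difference between the separate, relaxed molecules of the two sides, with the left-hand side subtracted.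

The cyclopropyl member's reaction energy in the gas phase amounts to -35.0 kcal/mol, the 3-furyl member's to -39.1 kcal/mol; the two differ by 4.1 kcal/mol, with the 3-furyl member the lower.

In a conductor-like polarizable continuum model of toluene the cyclopropyl member shows a reaction energy of -33.3 kcal/mol, the 3-furyl member one of -37.8 kcal/mol: the 3-furyl member is lower in reaction energy by 4.5 kcal/mol.

Run the 3-furyl member's reaction forwards and the cyclopropyl member's backwards, on paper: the energy of that exchange is the 3-furyl member's reaction energy less the cyclopropyl member's.

On going from the gas phase to the conductor-like model of toluene the reaction energy of the cyclopropyl member shifts by +1.7 kcal/mol, the one of the 3-furyl member by +1.3 kcal/mol; with its sign, the difference is -4.1 kcal/mol before and -4.5 kcal/mol after the change, 0.4 kcal/mol apart.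

For this class the count runs over 315 pairs, which draw on 253 reactions: a reaction energy shifts by 1.7 kcal/mol in the median, a difference by 0.2 kcal/mol (sizes only); eight in ten differences change by 0.4 kcal/mol at most; a lower member can be named in the gas phase in 240 pairs: in the conductor-like model of toluene the same member is lower in 233, the other in none, and the call is too close in 7; that count includes this pair.

For a pair of the class that was not counted, the difference in the gas phase serves as the estimate in the conductor-like model of toluene, to within 0.4 kcal/mol eight times out of ten; in 233 of the 240 ranked pairs the lower member stays the same; the 0.2 kcal/mol of a difference compares with 1.7 kcal/mol for a reaction energy on its own: at least double; whether the continuum model is right in itself, these counts do not say.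

In this pair the difference changes by 0.4 kcal/mol, within the rule's 0.4 kcal/mol; in the gas phase as in the conductor-like model of toluene, the lower reaction energy belongs to the 3-furyl member.

How often such an estimate holds was counted on some computed cases of the class; for further cases it may hold less often.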